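Student: How high is the barrier when the hydroxyamino nitrogen of this imino hydroxamic acid moves from the acyl carbon over to the imine nitrogen, and how near does an estimate from related reactions come?

Tutor: Let us begin with the drawings. The reactant is `C/[N:4]=[C:7](/C)[C:2](=[O:8])[NH:3]O`. Read along the chain: N4 carries one carbon substituent and is double-bonded to C7. C7 bears a carbon substituent of its own and is joined to C2. C2 is double-bonded to O8 and single-bonded to N3, and N3 holds one hydrogen and an oxygen-hydrogen group. The product is `C[N:4]([C:7](C)=[C:2]=[O:8])[NH:3]O`. There N3 has left C2 and is attached to N4. So N3-N4 forms and N3-C2 breaks. The remaining changes can also be read off the drawings. C7-N4 drops to a single bond. C2-C7 rises to a double bond, which leaves C2 doubly bonded on both sides, to C7 and to O8.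

Which atoms have to come close for this? N3, C2, C7 and N4 form a ring of four at the transition state, while O8 stays outside that ring.

Now we may ask what the migration costs. A word on conventions: energies are given in electronic energy at ωB97M-V/def2-TZVP//B3LYP-D3(BJ)/def2-SVP in the gas phase, unless something else is named, and a barrier is counted from the minimum at the reactant end of the path. For the step itself the calculation finds a 75.8 kcal/mol barrier in electronic energy above the minimum at the reactant end of the path at ωB97M-V/def2-TZVP//B3LYP-D3(BJ)/def2-SVP in the gas phase. Between reactant and product lies a reaction energy of 38.5 kcal/mol in electronic energy between the minima at the two ends of the path at ωB97M-V/def2-TZVP//B3LYP-D3(BJ)/def2-SVP in the gas phase.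

What could somebody have said beforehand, with nothing but related reactions at hand? For that we need a class and a count.

What makes these reactions one class: N3-N4 forms, N3-C2 breaks, and C2-C7 and C2-O8 and C7-N4 change their bond order; one reactant molecule; the RGD1 data set, computed anew at B3LYP-D3(BJ)/def2-SVP. Nothing else is shared by rule. The numbers of the class are counted over 43 of the reactions of this class from the RGD1 data set that we have computed anew, each with a path of our own that joins its two ends.

The anchor is a median barrier of the class of 86.4 kcal/mol in electronic energy above the minimum at the reactant end of the path. The spread around it is marked by a 10th-percentile barrier of the class of 71.1 kcal/mol and a 90th-percentile barrier of the class of 97.6 kcal/mol.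

How did the card do for our case? Here the class card's estimate of 86.5 kcal/mol for the barrier in electronic energy above the minimum at the reactant end of the path at ωB97M-V/def2-TZVP//B3LYP-D3(BJ)/def2-SVP in the gas phase, made without this reaction, came out 10.7 kcal/mol too high. How far does such an estimate miss over the counted reactions? The check yields a mean absolute error of 9.7 kcal/mol for the card's own estimate of the barrier in electronic energy (the median of the other members), each member left out in turn.

Last come the lengths of the two bonds at the saddle point. Where do they lie in the class? For the forming bond the range is marked by a 10th-percentile N3-N4 length of 1.71 Å at the transition states of the class and a 90th-percentile N3-N4 length of 1.94 Å. For the breaking bond there is a 90th-percentile N3-C2 length of 1.95 Å. Our own optimised saddle point has N3-N4 at 1.82 Å and N3-C2 at 1.56 Å at the transition state. For the forming bond, the class card's estimate of 1.81 Å for N3-N4 at the transition state, made without this reaction, came out 0.01 Å too short. For the breaking bond, the class card's estimate of 1.57 Å for N3-C2 at the transition state, made without this reaction, came out 0.01 Å too long.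

Which of the two bonds has come further at that point? One definition is needed: by bond order is meant the Wiberg bond order in the IAO basis, at B3LYP-D3(BJ)/def2-SVP. By that measure, at the transition state, N3-C2 is less advanced than N3-N4. As for its place along the path, this is a central transition state.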